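Take the step as drawn, `[N-:9]=[N+:2]=[O:4].C/[CH:6]=[CH:5]/CO>>C[C@H:6]1[N:9]=[N:2][O:4][C@@H:5]1CO`, and you have two bonds to make: O4-C5 and N9-C6. What gives way in exchange? In the drawing, C5-C6 drops to a single bond, and O4-N2 drops to a single bond as well. Nothing you see there comes apart entirely, so the two molecules end up as one. Follow the atoms round: C6, N9, N2, O4, C5 and back to C6, a ring of five atoms. C6 keeps its methyl group and C5 keeps its hydroxymethyl group.

As drawn, from left to right, this step is a 1,3-dipolar cycloaddition of nitrous oxide to an alkene.

Now, what do you want to know about this step? How high is its barrier? And when somebody quotes you that barrier, what exactly have they quoted? Keep those two questions apart. One saddle point can carry several correct numbers.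

Before any energy, fix the convention: unless something else is named, an energy here is an electronic energy at ωB97M-V/def2-TZVP on geometries from B3LYP-D3(BJ)/def2-SVP in the gas phase and a barrier is counted from the separated molecules. For this saddle point the calculation gives a barrier that comes to 26.8 kcal/mol above the separated molecules, in electronic energy at ωB97M-V/def2-TZVP//B3LYP-D3(BJ)/def2-SVP in the gas phase.

Counted from where, though? You have two molecules, and a count needs a starting point. Let them meet first, start there, and you get a barrier that comes to 30.5 kcal/mol above the complex of the two partners, in electronic energy at ωB97M-V/def2-TZVP//B3LYP-D3(BJ)/def2-SVP in the gas phase. Same saddle point, another zero. How far apart do the two zeros lie at the level that produced the geometries? Counted from the complex of the two partners the barrier in electronic energy at B3LYP-D3(BJ)/def2-SVP in the gas phase is 5.0 kcal/mol higher than counted from the separated molecules. One caution: in a basis of this size each partner borrows the other's basis functions once the two are close, which lowers the complex and the transition state by a few kcal/mol against the separated molecules (basis-set superposition).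

Now leave the zero alone and change something else. Hold the structures still, and ask what the choice of method does to the barrier. Level after level on the same structures (the saddle point and the minima on both sides, from B3LYP-D3(BJ)/def2-SVP), the barrier in electronic energy above the separated molecules in the gas phase reads 21.1 kcal/mol at B3LYP-D3(BJ)/def2-SVP, 29.6 kcal/mol at M06-2X/def2-TZVP, 24.3 kcal/mol at PBE0-D3(BJ)/def2-TZVP and 26.8 kcal/mol at ωB97M-V/def2-TZVP. Take the level of the geometries as your yardstick. What are the shifts against it? With B3LYP-D3(BJ)/def2-SVP as the reference, M06-2X/def2-TZVP//B3LYP-D3(BJ)/def2-SVP gives a barrier, counted from the separated molecules, that is 8.5 kcal/mol higher, in electronic energy in the gas phase. For the other hybrid method on your list, with B3LYP-D3(BJ)/def2-SVP as the reference, PBE0-D3(BJ)/def2-TZVP//B3LYP-D3(BJ)/def2-SVP gives a barrier, counted from the separated molecules, that is 3.2 kcal/mol higher, in electronic energy in the gas phase.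

One setting remains: the surroundings. What happens when you wrap the molecules in a continuum? At B3LYP-D3(BJ)/def2-SVP, in electronic energy, the SMD (solvation model based on density) continuum model of acetonitrile in place of the gas phase moves the barrier, counted from the separated molecules, by 0.4 kcal/mol: the two values count as about the same. Change the solvent, and at B3LYP-D3(BJ)/def2-SVP, in electronic energy, a conductor-like polarizable continuum model of toluene in place of the gas phase moves the barrier, counted from the separated molecules, by 0.6 kcal/mol: the two values count as about the same. Vary the surroundings once more, and at B3LYP-D3(BJ)/def2-SVP, in electronic energy, the SMD (solvation model based on density) continuum model of toluene in place of the gas phase moves the barrier, counted from the separated molecules, by 0.3 kcal/mol: the two values count as about the same.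

Where does the step lead? The step has a reaction energy of -5.4 kcal/mol between the minima at the two ends of the path, in electronic energy at B3LYP-D3(BJ)/def2-SVP in the gas phase. The path shows a reaction energy of -11.7 kcal/mol between the minima at the two ends of the path, in electronic energy at ωB97M-V/def2-TZVP//B3LYP-D3(BJ)/def2-SVP in the gas phase.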